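What can be read off the drawing before any energy is asked for? The azide `C[N:3]=[N+:9]=[N-:7]` carries a methyl group on N3, with N9 in the middle and N7 at the open end. The alkene `[CH2:5]=[C:1](CO)C(=O)OC` has an ester group and a hydroxymethyl group on C1, while C5 is a plain methylene end. Two bonds form, N3-C1 and N7-C5, and the product `COC(=O)[C@:1]1(CO)[CH2:5][N:7]=[N:9][N:3]1C` holds a ring of five atoms in which C1 bears four non-hydrogen neighbours.

How high would one put the climb from the structures alone? The forecaster reasoned that the ester group should ease the attack on the double bond. It thought that making a quaternary C1 next to the methyl group on N3 would cost something in return, so that the barrier should land in the ordinary range for azide additions. For the reaction energy the forecaster argued that trading two pi bonds for two sigma bonds should release a good deal of energy. It expected the remaining nitrogen-nitrogen double bond and the quaternary centre to take some of that back.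

Which number is meant by the barrier? A convention has to be fixed: unless something else is named, an energy here is an electronic energy at ωB97M-V/def2-TZVP on geometries from B3LYP-D3(BJ)/def2-SVP in the gas phase, and a barrier is counted from the separated molecules. At the saddle point the calculation finds a barrier in electronic energy above the separated molecules at ωB97M-V/def2-TZVP//B3LYP-D3(BJ)/def2-SVP in the gas phase that comes to 16.0 kcal/mol. The blind forecast of 21.0 kcal/mol for the barrier in electronic energy above the separated molecules at ωB97M-V/def2-TZVP//B3LYP-D3(BJ)/def2-SVP in the gas phase was 5.0 kcal/mol too high. For the product side the computed result is a reaction energy in electronic energy between the separate, relaxed molecules of the two sides at ωB97M-V/def2-TZVP//B3LYP-D3(BJ)/def2-SVP in the gas phase that comes to -30.4 kcal/mol. On that quantity, the blind forecast of -28.0 kcal/mol for the reaction energy in electronic energy between the separate, relaxed molecules of the two sides at ωB97M-V/def2-TZVP//B3LYP-D3(BJ)/def2-SVP in the gas phase was 2.4 kcal/mol too high.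

From where else can the count start? The two partners form a complex on the way to the saddle point, and from there the same saddle point has a barrier in electronic energy above the complex of the two partners at ωB97M-V/def2-TZVP//B3LYP-D3(BJ)/def2-SVP in the gas phase that comes to 22.7 kcal/mol.

What do other levels make of the same geometries? Side by side, the barrier in electronic energy above the separated molecules in the gas phase, always with the saddle point and the minima on both sides as optimised at B3LYP-D3(BJ)/def2-SVP, comes to 8.1 kcal/mol at B3LYP-D3(BJ)/def2-SVP, 14.7 kcal/mol at M06-2X/6-311+G(d,p), 18.3 kcal/mol at M06-2X/def2-TZVP, 15.6 kcal/mol at ωB97X-D/6-311+G(d,p) and 16.0 kcal/mol at ωB97M-V/def2-TZVP. Each shift can be stated against the geometry's own level: set against B3LYP-D3(BJ)/def2-SVP, M06-2X/6-311+G(d,p)//B3LYP-D3(BJ)/def2-SVP raises the barrier, counted from the separated molecules, by 6.7 kcal/mol, both in electronic energy in the gas phase. With the other basis, set against B3LYP-D3(BJ)/def2-SVP, M06-2X/def2-TZVP//B3LYP-D3(BJ)/def2-SVP raises the barrier, counted from the separated molecules, by 10.2 kcal/mol, both in electronic energy in the gas phase. Lastly, set against B3LYP-D3(BJ)/def2-SVP, ωB97X-D/6-311+G(d,p)//B3LYP-D3(BJ)/def2-SVP raises the barrier, counted from the separated molecules, by 7.5 kcal/mol, both in electronic energy in the gas phase.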